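`CCCC[C:1](c1cc(=O)c2c([nH]1)CCCC2)=[O:5].[RuH:6]<-1<-2<-3<-4<-56(<-[cH]7[cH]1[cH]2[cH]3[cH]4[cH]75)<-[NH2:3]CC[N]6S(C)(=O)=O`

The organic partner is a ketone whose carbon C1 carries O5, a butyl group and a pyridone ring, bonded at the ring carbon beside the ring nitrogen, with a second six-membered ring fused to the pyridone. The step reads `CCCC[C:1](c1cc(=O)c2c([nH]1)CCCC2)=[O:5].[RuH:6]<-1<-2<-3<-4<-56(<-[cH]7[cH]1[cH]2[cH]3[cH]4[cH]75)<-[NH2:3]CC[N]6S(C)(=O)=O>>CCCC[C@@H:1](c1cc(=O)c2c([nH]1)CCCC2)[OH:5].[Ru:6]<-1<-2<-3<-4<-56(<-[cH]7[cH]5[cH]1[cH]4[cH]2[cH]37)[NH:3]CC[N]6S(=O)(=O)C`. What happens here is the reduction of a carbonyl group by a ruthenium hydride and the amine bound beside it. An arrow in the drawing shows a ligand atom that lends electrons to the metal, and neighbouring carbons with arrows are held side-on as one unit. Both geometries and energies rest on OrbMol v2 (a neural network potential). At the start Ru6 holds benzene and a mesylated ethylenediamine. Besides these ligands, Ru6 carries H6 directly, while H3 sits on N3, the amine nitrogen of the diamine, and the mesyl group stands on the other nitrogen. As the drawing has it, C1-H6 and O5-H3 form while Ru6-H6 and N3-H3 break. The two molecules form one complex at the start and at the end. The aromatic ring on C1 faces the ring ligand of Ru6, and the opposite arrangement was not computed.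

The forecaster was given the drawing, the kind of step, the method and a note on the starting form, but no number. The forecaster pictured the hydride on ruthenium and the proton on nitrogen reaching the carbonyl in one concerted but uneven motion, with H6 running ahead and H3 staying largely on N3 or shifting late, because it judged that the hydrogen bond from N3 to O5 already polarised the carbonyl in the first minimum. It expected a low barrier, reasoning that C1 was an electrophilic ketone carbon on an electron-poor ring, although it allowed that the ring nitrogen pushed some density toward its own carbonyl rather than toward C1. It also judged that a soft attraction between the ring on C1 and the benzene ligand would stabilise the saddle point, and that a start already held together carried no entropy or association cost. The forecaster reasoned that the mesyl group weakened the donor strength of the other nitrogen and made the hydride slightly less eager, yet helped the metal left short of electrons, as the amido nitrogen N3 could donate into ruthenium. It weighed the gain of turning a carbonyl into an alcohol against the loss of the ruthenium hydride bond and expected a step near neutral and slightly downhill, with the alcohol hydrogen bonded to the basic amido nitrogen. It placed the saddle point early to middling, with Ru6-H6 stretched only modestly and C1-H6 still long.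

OrbMol v2 imitates ωB97M-V/def2-TZVPD; a small network trained at this level on similar steps corrected the electronic energies. Electronic energies contain no zero-point energy, while a hydrogen moves in this step. Barriers count from the first minimum, in gas-phase electronic energy. The step climbs to a saddle point 22.8 kcal/mol above the start. The start is one located arrangement of the partners, in one conformer, which need not be the lowest. The guess for the barrier, 7.0 kcal/mol, came out 15.8 kcal/mol too low. The second minimum sits 2.7 kcal/mol above the first, which gives 20.1 kcal/mol for the reverse step. On the end minus the start the forecaster said -3.0 kcal/mol, which is 5.7 kcal/mol too low.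

The hydride still bridges metal and carbon at the transition state, nearer to carbon, while the proton is on the move. C1-H6 is 1.22 Å at the saddle point. On C1-H6 at the saddle the forecaster gave 1.58 Å, which is 0.36 Å too long. Ru6-H6 is 1.93 Å in the transition state. The forecast of 1.70 Å for Ru6-H6 in the transition structure lay 0.23 Å too short. At the saddle point O5-H3 stands at 1.37 Å, and N3-H3 stands at 1.17 Å at the saddle point. O5-C1 is 1.32 Å at the saddle point, and Ru6-N3 comes to 2.08 Å at the saddle point. At the transition state the angle Ru6-H6-C1 comes to 132°, and the angle N3-H3-O5 measures 162° at the transition state. Bond lengths at the start and the end are left out, as too few were checked. The path runs through to the alcohol, and it is less sure that no ion pair, with the hydride alone moved, lies on the way behind a saddle point of its own.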